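Here is the reaction on the board, and you begin with the groups on and next to its reacting atoms: `CCOC(=O)[C:5](=[CH2:7])[CH2:9][O:2][S@:4](C)=O>>CCOC(=O)[C:5]([CH2:7][S@@:4](C)(=O)=[O:2])=[CH2:9]`. As drawn, from left to right, this step is a [2,3] rearrangement of an allyl sulfinate to an allyl sulfone. What sits on C5? You find the ethyl ester group there, attached through its carbonyl carbon. C5 has two further neighbours: C7, a methylene end joined to it by the double bond, and C9, a methylene group joined to it by a single bond. What hangs on C9? O2, the oxygen that links C9 to S4. And S4 itself? In the reactant it bears a methyl group and one doubly bonded oxygen beside O2. Now, which bonds change? C9-O2 breaks, and C7-S4 forms, joining the methylene end C7 to the sulfur. C7-C5 drops to a single bond, C5-C9 rises to a double bond, and O2-S4 rises to a double bond. At the saddle point, the reacting atoms C7, C5, C9, O2 and S4 form a ring of five atoms. What is new in the product? S4 now bears C7 and two doubly bonded oxygens beside its methyl group, and C9 has become the methylene end of the double bond. Gas phase, electronic energies, barriers from the reactant at its lowest located minimum; the geometries come from B3LYP-D3(BJ)/def2-SVP. -0.4 kcal/mol: by so much this step's barrier moves from B3LYP/def2-SVP, 34.7 kcal/mol, to B3LYP-D3(BJ)/def2-SVP, 34.3 kcal/mol. Among the 38 steps of its class computed alike the median move is -1.1 kcal/mol; between -2.2 kcal/mol and -0.3 kcal/mol lie eight of ten: this step lies inside that span. What carries over to a next step computed alike is the barrier at B3LYP/def2-SVP plus the class's median, with an allowance of 1.1 kcal/mol, as an estimate of the barrier at B3LYP-D3(BJ)/def2-SVP: it held in eight of ten or more of these steps. With nothing added this step's barriers at B3LYP/def2-SVP and at B3LYP-D3(BJ)/def2-SVP lie 0.4 kcal/mol apart; with the median added the sum reads 33.6 kcal/mol and misses by 0.7 kcal/mol: within the allowance; here the barrier at B3LYP/def2-SVP taken as it is lies nearer than the sum. This step does not belong to the 38 steps counted.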